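How high is the barrier for joining the two molecules below into one ring, and how does the quoted number move when the method for the energy or the surrounding continuum changes?

In `C=C/[CH:5]=[N+:9](/C)[O-:3]`, C5 carries a vinyl group and one hydrogen and is double-bonded to N9. N9 bears a methyl group and a formal positive charge, and O3, single-bonded to N9, bears a formal negative charge. In `CS(=O)(=O)[C:8](C)=[CH2:7]`, C8 carries a methyl group and the methylsulfonyl group, and its double bond runs to C7, a methylene end. The product is `C=C[C@@H:5]1[N:9](C)[O:3][CH2:7][C@:8]1(C)S(C)(=O)=O`.

The step drawn here, read from left to right, is a 1,3-dipolar cycloaddition of a nitrone to an alkene.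

Two bonds form, C5-C8 and O3-C7, and the atoms C5, N9, O3, C7 and C8 close a ring of five atoms. C5-N9 drops to a single bond, and C8-C7 drops to a single bond. In the product, C5 keeps the vinyl group, C8 keeps the methyl and methylsulfonyl groups, and N9 keeps its methyl group. The saddle point treated here is the exo one, with the methylsulfonyl group as the reference group.

How much energy does this saddle point lie above the two separated molecules? Does that figure stay put when the energy is taken anew on the same structures? And what does a continuum medium do to it?

To start, the level is ωB97M-V/def2-TZVP//B3LYP-D3(BJ)/def2-SVP in the gas phase, the energies are given in electronic energy and a barrier is counted from the separated molecules, unless something else is named. For this saddle point the calculation finds a 14.5 kcal/mol barrier at ωB97M-V/def2-TZVP//B3LYP-D3(BJ)/def2-SVP in the gas phase, in electronic energy, above the separated molecules.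

Now the structures stay and the method for the energy changes. Keeping the structures of the saddle point and of the minima on both sides as B3LYP-D3(BJ)/def2-SVP gave them, the barrier in electronic energy above the separated molecules in the gas phase is 8.5 kcal/mol at B3LYP-D3(BJ)/def2-SVP, 10.6 kcal/mol at ωB97X-D/def2-SVP, 18.4 kcal/mol at ωB97X-D/def2-TZVP and 14.5 kcal/mol at ωB97M-V/def2-TZVP.

How far does each replacement move the number from the level that built the geometries? In electronic energy in the gas phase, the change from B3LYP-D3(BJ)/def2-SVP to ωB97X-D/def2-SVP//B3LYP-D3(BJ)/def2-SVP raises the barrier, counted from the separated molecules, by 2.1 kcal/mol. The second comparison runs on the same footing: in electronic energy in the gas phase, the change from B3LYP-D3(BJ)/def2-SVP to ωB97X-D/def2-TZVP//B3LYP-D3(BJ)/def2-SVP raises the barrier, counted from the separated molecules, by 9.9 kcal/mol.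

The continuum medium comes last, with two solvents, each under two models. With the first solvent, going from the gas phase to a conductor-like polarizable continuum model of acetonitrile at B3LYP-D3(BJ)/def2-SVP, in electronic energy, raises the barrier, counted from the separated molecules, by 3.5 kcal/mol, and going from the gas phase to the SMD (solvation model based on density) continuum model of acetonitrile at B3LYP-D3(BJ)/def2-SVP, in electronic energy, raises the barrier, counted from the separated molecules, by 2.9 kcal/mol. With the second solvent, going from the gas phase to a conductor-like polarizable continuum model of toluene at B3LYP-D3(BJ)/def2-SVP, in electronic energy, raises the barrier, counted from the separated molecules, by 2.0 kcal/mol, and going from the gas phase to the SMD (solvation model based on density) continuum model of toluene at B3LYP-D3(BJ)/def2-SVP, in electronic energy, raises the barrier, counted from the separated molecules, by 2.2 kcal/mol.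

Where does the step lead? The closed ring stands at the end of the path, and its energy against the start remains to be given.

The ring closure has a reaction energy of -13.4 kcal/mol at ωB97M-V/def2-TZVP//B3LYP-D3(BJ)/def2-SVP in the gas phase, in electronic energy, between the minima at the two ends of the path. The step has a reaction energy of -4.3 kcal/mol at B3LYP-D3(BJ)/def2-SVP in the gas phase, in electronic energy, between the minima at the two ends of the path.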